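A: Start at the reactant end of the path, with the step as drawn: `CC(=O)N[C:6](CCC/[CH:1]=[CH:8]/[CH:2]=[CH2:4])=[CH2:5]>>CC(=O)N[C@@:6]12CCC[C@H:1]1[CH:8]=[CH:2][CH2:4][CH2:5]2`. As drawn, from left to right, this step is an intramolecular Diels-Alder reaction.

B: What does the open chain hold, atom by atom?

A: C1 is double-bonded to C8, C8 is singly bonded to C2, and C2 is double-bonded to C4. At the other end of the tether, C6 is double-bonded to the methylene carbon C5 and carries the amide nitrogen. That nitrogen bears an acetyl group and one hydrogen. Three methylene groups link C6 to C1.

B: Which bonds have to change?

A: There are two new bonds: C4-C5 forms, and C1-C6 forms. C2-C8 rises to a double bond. C4-C2 drops to a single bond, C8-C1 drops to a single bond, and C5-C6 drops to a single bond.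

B: What stays untouched, and what rings does the drawn product hold?

A: The amide group and the three methylene groups of the tether appear unchanged on both sides of the arrow. The drawn product holds a six-membered ring fused to a five-membered ring. C1 and C6 are the carbons shared by those rings, and the remaining double bond joins C2 and C8.

B: Then we follow the path. Name the terms.

A: What follows is electronic energy at B3LYP-D3(BJ)/def2-SVP in the gas phase wherever nothing else is named, with each barrier counted from the minimum at the reactant end of the path. For the bonds, by bond order is meant the Wiberg bond order in the IAO basis, by charge the IAO charge.

B: Take the pairs C4 with C5 and C1 with C6. Where do they stand near the start of the stretch in which the bonds change?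

A: 4% into the stretch of the path in which the bonds change, the electronic energy at B3LYP-D3(BJ)/def2-SVP in the gas phase stands at 12.2 kcal/mol above the minimum at the reactant end of the path; C4-C5 is 2.66 Å long (bond order 0.07), C1-C6 is 2.71 Å long (0.04).

B: Where does the transition state lie?

A: The transition state comes at 43% of the stretch of the path in which the bonds change. Judged by how far the bond changes have come, the transition state is early.

B: How high is it?

A: The calculation finds a barrier of 23.7 kcal/mol in electronic energy above the minimum at the reactant end of the path at B3LYP-D3(BJ)/def2-SVP in the gas phase. Beside it stands a barrier of 28.3 kcal/mol in electronic energy above the minimum at the reactant end of the path at ωB97M-V/def2-TZVP//B3LYP-D3(BJ)/def2-SVP in the gas phase.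

B: How many stages does the path have?

A: The path has a single stage.

B: Where along the stretch is each new bond half changed?

A: C4-C5 is half changed at 44% of the stretch of the path in which the bonds change, and C1-C6 is half changed at 59% of that stretch.

B: Where do C4-C5 and C1-C6 stand at the next point?

A: 49% into the stretch of the path in which the bonds change, the electronic energy at B3LYP-D3(BJ)/def2-SVP in the gas phase stands at 23.0 kcal/mol above the minimum at the reactant end of the path; C4-C5 is 2.00 Å long (bond order 0.61), C1-C6 is 2.33 Å long (0.35). The point at 49% of that stretch is not the path's end: its energy stands 53.1 kcal/mol above the minimum at the product end of the path. The step as a whole has a -30.1 kcal/mol reaction energy in electronic energy between the minima at the two ends of the path at B3LYP-D3(BJ)/def2-SVP in the gas phase.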